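Of the two alkyne carbons in `c1coc([C:5]#[CH:8])c1`, C5 carries the furan ring and C8 carries a single hydrogen. In `C[S:6][OH:2]`, S6 carries a methyl group and O2, and O2 carries H2. The reaction as drawn is `c1coc([C:5]#[CH:8])c1.C[S:6][OH:2]>>C[S@@:6]([C:5](c1ccco1)=[CH2:8])=[O:2]`. Read from the two sides, two bonds form, C5-S6 and C8-H2, and one breaks, O2-H2; the sulfur thus ends on the ring-bearing carbon, and the terminal carbon of the product is a methylene end. The step drawn here, read from left to right, is a syn addition of a sulfenic acid to an alkyne over five centres, giving the vinyl sulfoxide. The saddle point and the minima on both sides were optimised at B3LYP-D3(BJ)/def2-SVP in the gas phase, and each other level named below is a single point on those structures. How high is the barrier to this step, how much energy does the reaction set free, and how far do these numbers differ from level to level? Unless something else is named, an energy here is an electronic energy at B3LYP-D3(BJ)/def2-SVP in the gas phase and a barrier is counted from the separated molecules. The level of the optimisation itself gives a 4.6 kcal/mol barrier at B3LYP-D3(BJ)/def2-SVP in the gas phase, in electronic energy, above the separated molecules. For the step as a whole, the calculation returns a reaction energy of -28.3 kcal/mol at B3LYP-D3(BJ)/def2-SVP in the gas phase, in electronic energy, between the separate, relaxed molecules of the two sides. The first change is one of basis set alone. That single point puts the step at a 5.3 kcal/mol barrier at B3LYP-D3(BJ)/6-31G(d)//B3LYP-D3(BJ)/def2-SVP in the gas phase, in electronic energy, above the separated molecules. Its energy balance for the step is a reaction energy of -33.2 kcal/mol at B3LYP-D3(BJ)/6-31G(d)//B3LYP-D3(BJ)/def2-SVP in the gas phase, in electronic energy, between the separate, relaxed molecules of the two sides. Set against B3LYP-D3(BJ)/def2-SVP, B3LYP-D3(BJ)/6-31G(d)//B3LYP-D3(BJ)/def2-SVP moves the barrier, counted from the separated molecules, by 0.7 kcal/mol: the two values count as about the same; both barriers are in electronic energy in the gas phase. Next comes another functional, in another single point on the structures already described. Here the step has a 9.9 kcal/mol barrier at ωB97X-D/def2-SVP//B3LYP-D3(BJ)/def2-SVP in the gas phase, in electronic energy, above the separated molecules. Between the two sides lies a reaction energy of -27.3 kcal/mol at ωB97X-D/def2-SVP//B3LYP-D3(BJ)/def2-SVP in the gas phase, in electronic energy, between the separate, relaxed molecules of the two sides. Set against B3LYP-D3(BJ)/def2-SVP, ωB97X-D/def2-SVP//B3LYP-D3(BJ)/def2-SVP raises the barrier, counted from the separated molecules, by 5.3 kcal/mol; both barriers are in electronic energy in the gas phase. A change of basis set alone leads on to the next single point. The saddle point now stands at an 11.6 kcal/mol barrier at ωB97X-D/def2-TZVP//B3LYP-D3(BJ)/def2-SVP in the gas phase, in electronic energy, above the separated molecules. The step as a whole comes to a reaction energy of -34.3 kcal/mol at ωB97X-D/def2-TZVP//B3LYP-D3(BJ)/def2-SVP in the gas phase, in electronic energy, between the separate, relaxed molecules of the two sides. Set against B3LYP-D3(BJ)/def2-SVP, ωB97X-D/def2-TZVP//B3LYP-D3(BJ)/def2-SVP raises the barrier, counted from the separated molecules, by 7.0 kcal/mol; both barriers are in electronic energy in the gas phase. The last single point brings another functional and another basis set at once. With it the step has a 12.8 kcal/mol barrier at M06-2X/6-311+G(d,p)//B3LYP-D3(BJ)/def2-SVP in the gas phase, in electronic energy, above the separated molecules. The two sides are separated by a reaction energy of -23.2 kcal/mol at M06-2X/6-311+G(d,p)//B3LYP-D3(BJ)/def2-SVP in the gas phase, in electronic energy, between the separate, relaxed molecules of the two sides. Set against B3LYP-D3(BJ)/def2-SVP, M06-2X/6-311+G(d,p)//B3LYP-D3(BJ)/def2-SVP raises the barrier, counted from the separated molecules, by 8.2 kcal/mol; both barriers are in electronic energy in the gas phase.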